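`O=[C:1]([CH:5]=[N+:2]=[N-:7])[CH2:8]C1OCCO1>>[N:7]#[N:2].O=[C:1]=[CH:5][CH2:8]C1OCCO1`

`CC(=O)N(C)[CH2:8][C:1](=O)[CH:5]=[N+:2]=[N-:7]>>CC(=O)N(C)[CH2:8][CH:5]=[C:1]=O.[N:2]#[N:7]`

The pair shown is made of two reactions of a single class: from left to right as drawn, a Wolff rearrangement each time.

The 1,3-dioxolan-2-yl member and the acetyl(methyl)amino member share one core on the left-hand side: a ketone carbon, C1, bonded to C8, a methylene carbon, and to C5, a carbon with one hydrogen that carries the diazo unit of N2 and N7. In each case one molecule stands on the left-hand side and two on the right-hand side: dinitrogen, made of N2 and N7, and a ketene, in which C1 is doubly bonded to its oxygen and to C5. The right-hand side has one bond that the left-hand side lacks: C8-C5 forms. Two bonds are gone: C8-C1 breaks and C5-N2 breaks. C1-C5 rises to a double bond, and N2-N7 rises to a triple bond. The one group that is changed stands on C8 on both sides, directly on an atom whose bonds change. In the 1,3-dioxolan-2-yl member it is a five-membered ring with two oxygens, bonded to C8 through the ring carbon between them. In the acetyl(methyl)amino member it is a nitrogen bearing a methyl and an acetyl group, bonded to C8 through that nitrogen.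

Neither the kind of energy nor the level changes: each number is an electronic reaction energy at B3LYP-D3(BJ)/def2-SVP; right-hand side less left-hand side, taken between the separate, relaxed molecules of the two sides: that is either member's reaction energy; reaction energies are ranked with their signs, the more negative being the lower, and not ranked at 1.0 kcal/mol or less apart; in the solvent model no structure is relaxed again: reactants and products stand as optimised in the gas phase.

In the gas phase, -23.7 kcal/mol is computed as the reaction energy of the 1,3-dioxolan-2-yl member, -20.9 kcal/mol as that of the acetyl(methyl)amino member: the 1,3-dioxolan-2-yl member is lower in reaction energy by 2.8 kcal/mol.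

The reaction energies in a conductor-like polarizable continuum model of acetonitrile are -20.9 kcal/mol (the 1,3-dioxolan-2-yl member) and -19.9 kcal/mol (the acetyl(methyl)amino member); the two differ by 1.0 kcal/mol: too close to call.

The acetyl(methyl)amino member's reaction energy less the 1,3-dioxolan-2-yl member's equals the energy of an exchange on paper, in which the acetyl(methyl)amino member's reaction runs forwards and the 1,3-dioxolan-2-yl member's backwards.

Putting the conductor-like model of acetonitrile in place of the gas phase shifts the 1,3-dioxolan-2-yl member's reaction energy by +2.8 kcal/mol and the acetyl(methyl)amino member's by +1.0 kcal/mol; the difference between the two changes by 1.8 kcal/mol, from +2.8 kcal/mol to +1.0 kcal/mol.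

In this class, where 135 pairs of 108 reactions are counted, a pair's difference changes by a median of 0.6 kcal/mol, against 2.5 kcal/mol for a reaction energy alone, both as sizes; in eight pairs out of ten the change is 1.0 kcal/mol or less; of 63 pairs with a lower member in the gas phase, that member is still the lower in the conductor-like model of acetonitrile in 50, the other one in none, and the call is too close in 13; this pair is part of that count.

On a further pair from this class, the difference in the gas phase is kept as the estimate in the conductor-like model of acetonitrile, with 1.0 kcal/mol either way covering eight cases out of ten; the lower member stays the lower in 50 of 63 pairs that can be ranked; the 0.6 kcal/mol of a difference compares with 2.5 kcal/mol for a reaction energy on its own: at least double; whether the continuum model is right in itself, these counts do not say.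

This pair's own difference changes by 1.8 kcal/mol between the two settings, outside the rule's 1.0 kcal/mol; in the gas phase the lower reaction energy belongs to the 1,3-dioxolan-2-yl member; in the conductor-like model of acetonitrile the call is too close.

How often such an estimate holds was counted on some computed cases of the class; for further cases it may hold less often.

The gas-phase reaction energies are better taken from ωB97M-V/def2-TZVP, which on the same geometries gives -35.3 kcal/mol for the 1,3-dioxolan-2-yl member and -32.9 kcal/mol for the acetyl(methyl)amino member.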